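`[CH:7]#[N+:6][CH2-:3].C/[CH:5]=[CH:2]/C=O>>C[C@@H:5]1[CH:7]=[N:6][CH2:3][C@H:2]1C=O`

`C[C:7]#[N+:6][CH2-:3].C/[CH:5]=[CH:2]/C=O>>C[C:7]1=[N:6][CH2:3][C@@H:2](C=O)[C@@H:5]1C`

The two reactions shown share their class: either one, taken from left to right as drawn, is a 1,3-dipolar cycloaddition of a nitrile ylide to an alkene.

The hydrogen member and the methyl member, in that order above, share one alkene on the left-hand side. It has a double bond C5-C2, a methyl group on C5 and an aldehyde group on C2. Beside it stands the nitrile ylide, a chain of C7, N6 and C3 with a triple bond at one end, formal plus on N6 and formal minus on C3. Each right-hand side is one neutral molecule, a five-membered ring of C5, C7, N6, C3 and C2. It has two bonds that the left-hand side lacks, C7-C5 and C3-C2. C5-C2 drops to a single bond. The triple bond of the ylide is gone, and a double bond stands in its place in the ring. The one group changed is on C7: a hydrogen atom in the hydrogen member, a methyl group in the methyl member. On both sides of each reaction, that group sits directly on C7, an atom whose bonds change.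

Reactants and products keep the structures optimised at B3LYP-D3(BJ)/def2-SVP, at whichever level their energy is computed; for both members the reaction energy is taken between the separate, relaxed molecules of the two sides, right-hand side less left-hand side; neither the kind of energy nor the medium changes: each number is an electronic reaction energy in the gas phase; two reaction energies within 1.0 kcal/mol of each other are too close to call; otherwise the more negative one is named as the lower.

At B3LYP/def2-SVP the reaction energy of the hydrogen member is -58.6 kcal/mol and that of the methyl member -59.1 kcal/mol; neither is named as the lower, since 0.5 kcal/mol is too close to call.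

For the reaction energy at B3LYP-D3(BJ)/def2-SVP the calculation returns -64.9 kcal/mol for the hydrogen member and -66.7 kcal/mol for the methyl member, so that the methyl member lies 1.8 kcal/mol lower.

Run the methyl member's reaction forwards and the hydrogen member's backwards, on paper: the energy of that exchange is the methyl member's reaction energy less the hydrogen member's.

As the level changes, the hydrogen member's reaction energy shifts by -6.3 kcal/mol, the methyl member's by -7.6 kcal/mol: the difference goes from -0.5 kcal/mol to -1.8 kcal/mol, a change of 1.3 kcal/mol.

From 176 reactions of this class 149 pairs were formed and counted: this change of level shifts a reaction energy by 7.4 kcal/mol and the difference within a pair by 0.7 kcal/mol, median sizes; in eight pairs out of ten the difference changes by at most 1.1 kcal/mol; a lower member can be named at B3LYP/def2-SVP in 91 pairs: at B3LYP-D3(BJ)/def2-SVP the same member is lower in 84, the other in 2, and the call is too close in 5; the pairs counted for the class include this pair.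

Given a further pair from this class, the difference at B3LYP/def2-SVP is kept as the estimate at B3LYP-D3(BJ)/def2-SVP, with 1.1 kcal/mol either way covering eight cases out of ten; the lower member stays the lower in 84 of 91 pairs that can be ranked; one reaction energy alone shifts by 7.4 kcal/mol in the median, at least double the 0.7 kcal/mol of a difference; the accuracy of either level is not what these counts test.

In this pair the difference changes by 1.3 kcal/mol, outside the rule's 1.1 kcal/mol; and a ranking is possible at B3LYP-D3(BJ)/def2-SVP (the methyl member lower) but not at B3LYP/def2-SVP.

How often such an estimate holds was counted on some computed cases of the class; for further cases it may hold less often.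

B3LYP-D3(BJ)/def2-SVP puts the reaction energies too high: on the same geometries ωB97M-V/def2-TZVP gives -71.5 kcal/mol for the hydrogen member and -73.9 kcal/mol for the methyl member.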